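Everything in the first thought comes from one drawing: `c1cc(ccc2c(-c3ccccc3)cc([CH:1]=[O:2])c1-2)C(=O)N.[OH:7][C:5](=O)[C@H]1[N:3](CCC1)[C:9]1CCOC[CH:4]=1>>[C@@H]1(/[N+:3](CCC1)=[C:9]1\[C@H:4](COCC1)[C@H:1](c1cc(-c2ccccc2)c2ccc(C(=O)N)ccc1-2)[OH:2])[C:5]([O-:7])=O`. The step is an addition of a proline enamine to an aldehyde. In the reactants H7 is bonded to O7 of the acid group, and in the product it is bonded to O2. C1-C4 forms, O2-H7 forms and H7-O7 breaks.

The forecaster pictured a cyclic arrangement in which the acid held the aldehyde and handed H7 to O2 while C4 attacked C1. The forecaster reasoned that the azulene ring carrying the aldehyde would donate strongly into the carbonyl, much like a vinylogous amide. The forecaster argued that C1 would be a poorer electrophile than in an ordinary aromatic aldehyde. The carboxamide on the seven-membered ring should only partly offset this, and attack should also give up the conjugation between ring and carbonyl. The enamine was expected to be a good nucleophile, and its ring oxygen was expected to weaken it only slightly. The forecaster reasoned that two contacts would pay back much of the intrinsic cost, one between acid and aldehyde and one between the azulene ring and the enamine. The barrier from the isolated molecules was guessed as that intrinsic cost minus the payback.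

The forecaster reasoned that the alkoxide character building on O2 would be strongly basic. The forecaster assumed that the carboxylate would be a good home for the charge only once that charge had developed. H7 was expected to be shared between the two oxygens, and it was expected to stay closer to O7. The forecaster guessed a length for each of the two bonds to H7.

Both energies and geometries rest on OrbMol v2 (a neural network potential). For the energies that come now, barriers start from the separate molecules, in gas-phase electronic energy. The calculation puts the step at a 6.1 kcal/mol barrier. The blind forecast of 9.0 kcal/mol for the barrier ended up 2.9 kcal/mol too high. The two sides of the step stand apart by a -9.7 kcal/mol reaction energy between the separated, relaxed molecules of both sides. The path started from one starting conformer.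

Now the geometry of the saddle point, and what its bonds look like there. The bond orders are Wiberg's, taken from GFN2-xTB. The new carbon-carbon bond shows C1-C4 of length 1.90 Å at the saddle and a bond order of 0.49 for C1-C4, and the product has a C1-C4 length of 1.59 Å at the product end. The enamine part of the saddle point carries a bond order of 1.28 for C9-C4 in the transition state and a bond order of 1.40 for N3-C9. The aldehyde carbonyl has a bond order of 1.35 for C1-O2, and the acid group has a bond order of 1.28 for O7-C5. Around the proton, the computed structure has a bond order of 0.59 for H7-O7 and a bond order of 0.24 for O2-H7.

The lengths at H7 answer the remaining question. The reactant side has H7-O7 at 0.99 Å at the reactant end, and the saddle point has H7-O7 measuring 1.07 Å at the transition state. The guess of 1.17 Å for H7-O7 turned out 0.10 Å too long. On the oxygen that receives the proton, the product has O2-H7 at 0.98 Å at the product end, and the saddle point has an O2-H7 length of 1.37 Å at the transition state. The forecast of 1.27 Å for O2-H7 ended up 0.10 Å too short. The potential approximates ωB97M-V with def2-TZVPD. The energy of the saddle point was lowered by three tenths of a kcal/mol, to match DFT on related steps. Zero-point energy is not part of the electronic energies, while a hydrogen moves in this step.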